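Which groups sit on the reacting atoms of `CO[B:2](OC)[CH2:3][C:5](c1cccnc1)=[O:8]>>CO[B:2](OC)[O:8][C:5](c1cccnc1)=[CH2:3]`? Boron B2 carries two methoxy groups, each bonded through its oxygen, and its third bond goes to C3. C3 is a methylene carbon with two hydrogens, and its other neighbour is C5. C5 is a ketone carbon: it holds O8 by a double bond and carries a pyridine ring.

The step drawn here, read from left to right, is a 1,3-shift of boron from carbon to oxygen in an alpha-boryl ketone.

What is the reactant as drawn? It is a ketone with the boron group on the carbon next to the carbonyl carbon. One methylene carbon stands between B2 and C5, and O8 is bonded to C5 alone.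

What kind of ring stands on C5? It has six atoms, five carbons and one nitrogen. A single ring carbon stands between the nitrogen and the ring carbon bonded to C5. The ring is drawn the same on both sides of the arrow.

Which bonds change? B2-O8 forms and B2-C3 breaks. C3-C5 rises to a double bond, and C5-O8 drops to a single bond. That makes one bond formed, one broken and two that keep their atoms and change order.

What stays in place? Both methoxy groups stay on B2, the ring stays on C5, and the two hydrogens stay on C3.

What is new in the product? B2 now bears three oxygens, and O8 links B2 to C5. C3 is now a methylene end, double-bonded to C5, and C5 bears O8 and the ring.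

Counted from the reactant at its lowest located minimum: electronic energies, gas phase, geometries from B3LYP-D3(BJ)/def2-SVP throughout.

The barrier of this step: 28.9 kcal/mol at B3LYP-D3(BJ)/def2-SVP; 29.8 kcal/mol at B3LYP-D3(BJ)/def2-TZVP; the move, +0.9 kcal/mol.

The class's own record, 64 steps computed alike: a median move of +1.4 kcal/mol, eight of ten from +0.7 kcal/mol to +1.7 kcal/mol: this step lies inside that span.

What to allow for on a next step of this class computed alike: 0.7 kcal/mol around the barrier at B3LYP-D3(BJ)/def2-SVP with the class's median added, as in eight of ten or more of these steps.

On this step itself 28.9 kcal/mol with the median added gives 30.3 kcal/mol, 0.5 kcal/mol from the 29.8 kcal/mol at B3LYP-D3(BJ)/def2-TZVP: within that allowance; taken as it is, the barrier at B3LYP-D3(BJ)/def2-SVP misses that at B3LYP-D3(BJ)/def2-TZVP by 0.9 kcal/mol; this step is one of the 64 steps counted.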